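A: How much does the barrier of this step depend on the level of theory?

B: Start from the drawing: `O=c1o[cH:6][cH:4][cH:3][cH:1]1.c1csc([CH:7]=[CH2:8])n1>>O=C1O[C@@H:6]2[CH:4]=[CH:3][C@H:1]1[C@@H:7](c1nccs1)[CH2:8]2`. On the ring, C1 sits next to the carbonyl carbon of the ester group, and C6 sits on the ring oxygen. C3 and C4 lie between them and carry only hydrogen. On the alkene, C7 carries the five-membered ring with sulfur and nitrogen, attached through the carbon between those two atoms, and C8 is a methylene end.

The step drawn here, read from left to right, is a Diels-Alder reaction of a 2-pyrone with an alkene.

Two bonds form, C1-C7 and C6-C8. C3-C4 rises to a double bond. C1-C3 drops to a single bond, C4-C6 drops to a single bond, and C7-C8 drops to a single bond. In the product, C1, C3, C4, C6, C8 and C7 make a six-membered ring of carbon atoms, and the ester group bridges C1 and C6.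

Now to your question. The saddle point and the minima on both sides were optimised at B3LYP-D3(BJ)/def2-SVP. The levels M06-2X/def2-TZVP and PBE0-D3(BJ)/def2-TZVP are single points on those geometries. Three things are open. How high is the barrier at each level? What reaction energy does each level give? And how far does each single point stand from the level of the geometries?

The level is B3LYP-D3(BJ)/def2-SVP in the gas phase and the energies are given in electronic energy, unless something else is named; a barrier is counted from the separated molecules. The optimised structures give a barrier above the separated molecules, in electronic energy at B3LYP-D3(BJ)/def2-SVP in the gas phase that comes to 11.7 kcal/mol. The first single point gives a barrier above the separated molecules, in electronic energy at M06-2X/def2-TZVP//B3LYP-D3(BJ)/def2-SVP in the gas phase that comes to 16.8 kcal/mol. The second single point brings a barrier above the separated molecules, in electronic energy at PBE0-D3(BJ)/def2-TZVP//B3LYP-D3(BJ)/def2-SVP in the gas phase that comes to 11.8 kcal/mol.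

Now the reaction energies, taken in the same sequence of levels. The optimised structures yield a reaction energy between the separate, relaxed molecules of the two sides, in electronic energy at B3LYP-D3(BJ)/def2-SVP in the gas phase that comes to -24.3 kcal/mol. The first single point yields a reaction energy between the separate, relaxed molecules of the two sides, in electronic energy at M06-2X/def2-TZVP//B3LYP-D3(BJ)/def2-SVP in the gas phase that comes to -25.7 kcal/mol. The second single point brings a reaction energy between the separate, relaxed molecules of the two sides, in electronic energy at PBE0-D3(BJ)/def2-TZVP//B3LYP-D3(BJ)/def2-SVP in the gas phase that comes to -29.5 kcal/mol.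

Back to the barrier, then, and to the distance of each single point from the level of the geometries. Set against B3LYP-D3(BJ)/def2-SVP, M06-2X/def2-TZVP//B3LYP-D3(BJ)/def2-SVP raises the barrier, counted from the separated molecules, by 5.1 kcal/mol, both in electronic energy in the gas phase. For the remaining level, set against B3LYP-D3(BJ)/def2-SVP, PBE0-D3(BJ)/def2-TZVP//B3LYP-D3(BJ)/def2-SVP moves the barrier, counted from the separated molecules, by 0.1 kcal/mol, which counts as about the same, both in electronic energy in the gas phase.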